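The step is drawn as `CO[C@@H:2]([CH:7]=[CH2:1])[CH2:4][C:6](Cl)=[CH2:3]>>CO/[CH:2]=[CH:7]/[CH2:1][CH2:3][C:6](Cl)=[CH2:4]`. On the left, C2 carries a methoxy group, a hydrogen, the vinyl group built from C7 and C1, and the methylene carbon C4. C4 is joined to C6, which bears a chlorine atom and a double bond to the methylene end C3. The carbons C1, C7, C2, C4, C6 and C3 make an open chain with a double bond at each end. The methoxy group stands directly on one end of the bond that must break, and the chlorine atom stands on the neighbour of C3, one end of the bond that must form.

Reading across to the right-hand side, C1-C3 forms and C2-C4 breaks. C7-C2 rises to a double bond, C1-C7 drops to a single bond, C4-C6 rises to a double bond and C6-C3 drops to a single bond. The methoxy group ends up on the double bond between C2 and C7, and the chlorine atom stays on C6.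

As drawn, from left to right, this step is a Cope rearrangement.

The saddle point and the minima on both sides were optimised at B3LYP-D3(BJ)/def2-SVP, and at the saddle point the reacting atoms form a ring of six atoms in a boat shape. How high is the barrier at the level of these geometries, and what energy separates reactant and product? How far do those numbers differ from level to level?

In what follows, unless the sentence names something else, read every energy as electronic energy at B3LYP-D3(BJ)/def2-SVP in the gas phase and every barrier as measured from the reactant at its lowest located minimum. The calculation gives a barrier of 34.7 kcal/mol at B3LYP-D3(BJ)/def2-SVP in the gas phase, in electronic energy, above the reactant at its lowest located minimum. Between the two ends of the step lies a reaction energy of -5.0 kcal/mol at B3LYP-D3(BJ)/def2-SVP in the gas phase, in electronic energy, between the reactant and the product, each at its lowest located minimum.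

Every other level here is a single point on those geometries. One of them keeps the basis set of the geometry's level and changes the functional. This single point yields a barrier of 42.5 kcal/mol at ωB97X-D/def2-SVP//B3LYP-D3(BJ)/def2-SVP in the gas phase, in electronic energy, above the reactant at its lowest located minimum. Going from B3LYP-D3(BJ)/def2-SVP to ωB97X-D/def2-SVP//B3LYP-D3(BJ)/def2-SVP, in electronic energy in the gas phase, raises the barrier, counted from the reactant at its lowest located minimum, by 7.8 kcal/mol. For the two ends of the step, the same level gives a reaction energy of -5.2 kcal/mol at ωB97X-D/def2-SVP//B3LYP-D3(BJ)/def2-SVP in the gas phase, in electronic energy, between the reactant and the product, each at its lowest located minimum.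

Two levels remain, and they share a basis set of their own. Taking the first of them, the calculation arrives at a barrier of 36.9 kcal/mol at PBE0-D3(BJ)/def2-TZVP//B3LYP-D3(BJ)/def2-SVP in the gas phase, in electronic energy, above the reactant at its lowest located minimum. Going from B3LYP-D3(BJ)/def2-SVP to PBE0-D3(BJ)/def2-TZVP//B3LYP-D3(BJ)/def2-SVP, in electronic energy in the gas phase, raises the barrier, counted from the reactant at its lowest located minimum, by 2.2 kcal/mol. Its figure for the whole step is a reaction energy of -5.1 kcal/mol at PBE0-D3(BJ)/def2-TZVP//B3LYP-D3(BJ)/def2-SVP in the gas phase, in electronic energy, between the reactant and the product, each at its lowest located minimum.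

The last single point comes out with a barrier of 40.2 kcal/mol at M06-2X/def2-TZVP//B3LYP-D3(BJ)/def2-SVP in the gas phase, in electronic energy, above the reactant at its lowest located minimum. Going from B3LYP-D3(BJ)/def2-SVP to M06-2X/def2-TZVP//B3LYP-D3(BJ)/def2-SVP, in electronic energy in the gas phase, raises the barrier, counted from the reactant at its lowest located minimum, by 5.5 kcal/mol. The whole step there stands at a reaction energy of -4.1 kcal/mol at M06-2X/def2-TZVP//B3LYP-D3(BJ)/def2-SVP in the gas phase, in electronic energy, between the reactant and the product, each at its lowest located minimum.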